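As drawn, the six-membered ring carries a methyl group on one reacting carbon and a hydrogen on the other, and the alkyne has bromine on one end and hydrogen on the other: `C[c:8]1[n:3][n:1][cH:10][n:11][n:4]1.Br[C:2]#[CH:9]>>C[C@:8]12[N:3]=[N:1][C@H:10]([N:11]=[N:4]1)[CH:9]=[C:2]2Br`. The step drawn here, read from left to right, is a Diels-Alder reaction of an azine with an alkyne. The ring partner, `C[c:8]1[n:3][n:1][cH:10][n:11][n:4]1`, is a tetrazine: four nitrogens and two carbons, with C8 and C10 opposite each other across the ring. C8 bears the methyl group and lies between N3 and N4; C10 bears the hydrogen and lies between N1 and N11. N3 is bonded to N1, and N4 to N11. The other molecule, `[CH:9]#[C:2]Br`, is bromoacetylene: C2 bears the bromine, C9 bears the hydrogen, and a triple bond joins them. C8-C2 forms, and C10-C9 forms. C2-C9 drops to a double bond. N3-N1 rises to a double bond, and so does N4-N11. C8-N3, C8-N4, N1-C10 and N11-C10 each drop to a single bond. What is new in the product is a two-carbon bridge across the ring from C8 to C10: C8 now bears the methyl group, N3, N4 and C2, and C10 bears the hydrogen, N1, N11 and C9. The class here is one where two molecules meet at the saddle point; the barriers stand above the separated molecules, and B3LYP-D3(BJ)/def2-SVP supplied energies, geometries and harmonic frequencies, for ideal gases at 298.15 K, 1 atm each. A free energy of activation holds more than the electronic barrier: the changes in zero-point energy and thermal enthalpy, and the entropy change times minus the temperature. This step's correction, +14.5 kcal/mol, is the barrier in free energy, 30.0 kcal/mol, less the electronic barrier, 15.5 kcal/mol. Two molecules become one unit at the saddle point, so free motion turns into vibration: the entropy term alone comes to +14.5 kcal/mol. With 182 of the class's steps counted the median correction is +14.5 kcal/mol; four in five range from +12.5 kcal/mol to +16.4 kcal/mol; the step told here lies inside that range. To estimate a further step of this class, add 14.5 kcal/mol to its electronic barrier and expect to be within 2.0 kcal/mol, as for at least four in five counted steps. Here: 30.0 kcal/mol by the sum, 30.0 kcal/mol by the calculation: 0.0 kcal/mol apart, inside the margin.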